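Note to self: the step `C/[CH:9]=[C:2](N)/[C:6](N)=[CH:5]/N>>C[CH:9]1[CH:5](N)[C:6](N)=[C:2]1N` has an amino group on each of C2, C5 and C6, a methyl group on C9, and one hydrogen each on C5 and C9. What changes in this step is this: a carbon-carbon bond forms, a carbon-carbon single bond becomes a double bond and two carbon-carbon double bonds become single bonds; the class of this step holds steps that start from one molecule, taken from a public data set and computed anew, that share one pattern of such changes with it. The class takes in which changing bonds share an atom and leaves out all else in a structure; in size the members go up to 10 non-hydrogen atoms. The reactant is one open-chain molecule, a diene with the carbon chain C9, C2, C6, C5: double bonds C2-C9 and C6-C5, joined by the single bond C6-C2. C9 and C5 are the chain ends, and each carries one hydrogen and one group, methyl on C9 and amino on C5. The inner atoms C2 and C6 carry amino groups and no hydrogen. The methyl carbon on C9 stands outside the four-carbon chain. In the step, C5-C9 forms between the two chain ends. C2-C9 and C6-C5 each drop to a single bond, and C6-C2 rises to a double bond. The product is a cyclobutene, a four-membered carbon ring with its double bond between the two amino-bearing carbons C2 and C6; C9 and C5 are now saturated ring carbons, C9 bearing methyl and hydrogen, C5 amino and hydrogen. Counted from the minimum at the reactant end of the path: electronic energies, gas phase, geometries from B3LYP-D3(BJ)/def2-SVP throughout. This step's barrier reads 32.2 kcal/mol at B3LYP-D3(BJ)/def2-SVP and 33.0 kcal/mol at ωB97M-V/def2-TZVP, a move by +0.8 kcal/mol. Among the 388 steps of its class computed alike the median move is +1.2 kcal/mol; between -0.1 kcal/mol and +2.5 kcal/mol lie eight of ten: this step lies inside that span. The class's median move, +1.2 kcal/mol, is smaller than the allowance, so it is the allowance that counts; take the barrier at B3LYP-D3(BJ)/def2-SVP of a next step computed alike and add the median of its class; the barrier at ωB97M-V/def2-TZVP should lie within 1.3 kcal/mol of that: of the steps counted, eight of ten or more bear that out. This step's own barriers, 32.2 kcal/mol at B3LYP-D3(BJ)/def2-SVP and 33.0 kcal/mol at ωB97M-V/def2-TZVP, differ by 0.8 kcal/mol; the sum with the median, 33.4 kcal/mol, is 0.4 kcal/mol off, within the allowance. This step is one of the 388 steps counted.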